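`C/[N:9]=[C:2](\C1CC1)[N-:3][N+:1]#[C:4]c1ccccc1`

At what point on the path does the new bond between C4 and N9 take shape, and how high is the climb to that point?

The step as drawn is `C/[N:9]=[C:2](\C1CC1)[N-:3][N+:1]#[C:4]c1ccccc1>>C[n:9]1[c:2](C2CC2)[n:3][n:1][c:4]1-c1ccccc1`. As drawn, from left to right, this step is a ring closure of an N-imidoyl nitrile imine to a 4H-1,2,4-triazole.

Start with the structures. The reacting chain runs from N9, which carries the methyl group, through C2, which carries the cyclopropyl group, then on through N3 and N1 to C4, which carries the phenyl group. N9 is doubly bonded to C2. N3 bears the formal negative charge and N1 the formal positive charge. N1 is triply bonded to C4. The product `C[n:9]1[c:4](-c2ccccc2)[n:1][n:3][c:2]1C1CC1` has a five-membered ring. As drawn, one bond forms, C4-N9, and no bond breaks. The open questions are these. How close are C4 and N9 at the transition state? Where do the drawn triple bond C4-N1, the drawn double bond C2-N9 and the drawn single bond N3-C2 stand at that point? What happens to the charge on the two atoms that meet?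

The saddle point in the calculation has a single imaginary frequency of 175i cm-1. This structure has C4-N9 measuring 2.50 Å at the transition state, and the closed ring has C4-N9 measuring 1.38 Å at the product end of the path.

For the bonds and atoms that come next, by bond order is meant the Wiberg bond order in the IAO basis, by charge the IAO charge, at B3LYP-D3(BJ)/def2-SVP. The new link shows a bond order of 0.17 for C4-N9 at the transition state, and the old triple bond shows a bond order of 2.20 for C4-N1. Along the other side of the chain stand a bond order of 1.71 for C2-N9 and a bond order of 1.12 for N3-C2. How much of the new bond is there, then? C4-N9 has made 11% of its change in bond order. Where does this point lie between the two ends? The transition state is early.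

Now the two atoms that meet. The carbon end carries 0.08 e on C4 at the reactant end of the path and 0.14 e on C4 at the transition state. The nitrogen end carries -0.38 e on N9 at the reactant end of the path and -0.35 e on N9 at the transition state.

That leaves the energies. Energies are given in electronic energy at ωB97M-V/def2-TZVP//B3LYP-D3(BJ)/def2-SVP in the gas phase and a barrier is counted from the minimum at the reactant end of the path, unless something else is named. The climb to the saddle point comes out as a barrier of 3.7 kcal/mol at ωB97M-V/def2-TZVP//B3LYP-D3(BJ)/def2-SVP in the gas phase, in electronic energy, above the minimum at the reactant end of the path. Where does the step end? The ring closure has a reaction energy of -62.8 kcal/mol at ωB97M-V/def2-TZVP//B3LYP-D3(BJ)/def2-SVP in the gas phase, in electronic energy, between the minima at the two ends of the path.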